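In `C[Si-:2](C)[S@@H+:1]CCc1cccc(F)c1>>C[SiH:2](C)[S:1]CCc1cccc(F)c1`, Si2-H1 has to be made and S1-H1 has to be broken.

As drawn, from left to right, this step is a shift of a hydrogen from sulfur to silicon in the Lewis adduct of a silylene with a single thiol molecule, the second half of the insertion into the S-H bond, computed in the gas phase.

What is the reactant? It is one molecule that carries two opposite formal charges on neighbouring atoms: Si2 is drawn with the negative charge and S1 with the positive one. Si2 has three bonds, to two methyl groups and to S1. S1 also has three bonds, to Si2, to H1 and to a two-carbon chain that ends in a benzene ring. That ring bears one fluorine, meta to the chain.

What is the product? It is a neutral molecule with no formal charge on any atom. Si2 has four bonds, to the two methyl groups, to S1 and to the former H1. S1 has two bonds, to Si2 and to a methylene carbon of the chain.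

Between which atoms does H1 travel? S1 and Si2 are bonded to each other in both structures, and H1 is attached to one of them at each end of the step.

Every barrier here is an electronic energy at B3LYP-D3(BJ)/def2-SVP; a barrier is counted from the reactant at its lowest located minimum; no structure was relaxed in a solvent model: each such model acts on the gas-phase geometries as they are.

In the gas phase this step's barrier is 9.2 kcal/mol; in a conductor-like polarizable continuum model of acetonitrile it is 11.5 kcal/mol; that makes a shift of +2.3 kcal/mol.

Among the steps counted for the class, 141 in all, the median shift of the barrier is +3.7 kcal/mol; eight of ten lie between +2.8 kcal/mol and +4.6 kcal/mol; this step is one of the counted; it lies below that span.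

Where a further step of this class comes in, the barrier in the gas phase plus 3.7 kcal/mol serves as the estimate of the one in the conductor-like model of acetonitrile; the margin that goes with the estimate is 0.9 kcal/mol, the span's greatest distance from the median; the margin tells how well the one medium's barrier can stand in for the other's, nothing on the continuum model's accuracy.

This step's barrier by the rule is 9.2 kcal/mol plus 3.7 kcal/mol, which is 12.9 kcal/mol; computed in the conductor-like model of acetonitrile, the barrier is 11.5 kcal/mol; the gap, 1.4 kcal/mol, lies outside the margin; without the 3.7 kcal/mol of the rule the gap is 2.3 kcal/mol.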